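`CC[C:8](CC)=[N+:6]([O-])[O-].C[CH:2]=[O:4]`

C8 carries two ethyl groups and is doubly bonded to N6, which bears two oxygens with a formal negative charge each and has a formal positive charge of its own. C2 carries a methyl group and a hydrogen, and is doubly bonded to O4. The step as drawn is `CC[C:8](CC)=[N+:6]([O-])[O-].C[CH:2]=[O:4]>>CC[C:8](CC)([N+:6](=O)[O-])[C@@H:2](C)[O-:4]`. The step drawn here, read from left to right, is an addition of a nitronate to an aldehyde, the carbon-carbon step of the Henry reaction.

What must change between the two sides? C8-C2 forms, C2-O4 and C8-N6 drop to single bonds, and one bond from N6 to oxygen rises to a double bond. The drawn product has a nitro group on C8 and a formal negative charge on O4. C8 ends up bonded to two ethyl groups, N6 and C2.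

How high should the climb be? The forecaster reasoned that the attack would build a quaternary carbon next to a nitro group. It expected the two ethyl groups on C8 to rotate during the approach and to raise the barrier above that of a simple nitronate.

Would the product side lie below the reactant side? The forecaster thought that the localized anion on O4 would be less stabilized than the delocalized nitronate. It expected the electronic energy to favour the product all the same, since a new sigma bond would replace a pi bond.

How high is the barrier in numbers? What follows is electronic energy at ωB97M-V/def2-TZVP on geometries from B3LYP-D3(BJ)/ma-def2-SVP (with p functions on hydrogen) in a conductor-like polarizable continuum model of dimethyl sulfoxide wherever nothing else is named, with each barrier counted from the separated molecules; the geometries were optimised in that medium too. The calculation finds a barrier in electronic energy above the separated molecules at ωB97M-V/def2-TZVP//B3LYP-D3(BJ)/ma-def2-SVP (with p functions on hydrogen) in a conductor-like polarizable continuum model of dimethyl sulfoxide that comes to 3.9 kcal/mol. The blind forecast of 12.0 kcal/mol for the barrier in electronic energy above the separated molecules at ωB97M-V/def2-TZVP//B3LYP-D3(BJ)/ma-def2-SVP (with p functions on hydrogen) in a conductor-like polarizable continuum model of dimethyl sulfoxide came out 8.1 kcal/mol too high.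

What does that barrier become in other kinds of energy? Zero-point energy brings a barrier in electronic energy with zero-point energy above the separated molecules at ωB97M-V/def2-TZVP//B3LYP-D3(BJ)/ma-def2-SVP (with p functions on hydrogen) in a conductor-like polarizable continuum model of dimethyl sulfoxide that comes to 6.1 kcal/mol. The enthalpy of activation is the difference in heat content between the saddle point and the starting molecules at constant pressure. For this quantity the step has a barrier in enthalpy above the separated molecules at ωB97M-V/def2-TZVP//B3LYP-D3(BJ)/ma-def2-SVP (with p functions on hydrogen) in a conductor-like polarizable continuum model of dimethyl sulfoxide that comes to 5.2 kcal/mol. Free energy brings a barrier in free energy (harmonic, 1 atm) above the separated molecules at ωB97M-V/def2-TZVP//B3LYP-D3(BJ)/ma-def2-SVP (with p functions on hydrogen) in a conductor-like polarizable continuum model of dimethyl sulfoxide that comes to 18.6 kcal/mol. With the low modes after Grimme the step has a barrier in free energy (low modes after Grimme, 1 atm) above the separated molecules at ωB97M-V/def2-TZVP//B3LYP-D3(BJ)/ma-def2-SVP (with p functions on hydrogen) in a conductor-like polarizable continuum model of dimethyl sulfoxide that comes to 18.9 kcal/mol. A change of standard state leaves the harmonic treatment with a barrier in free energy (harmonic, 1 M) above the separated molecules at ωB97M-V/def2-TZVP//B3LYP-D3(BJ)/ma-def2-SVP (with p functions on hydrogen) in a conductor-like polarizable continuum model of dimethyl sulfoxide that comes to 16.7 kcal/mol. The same change with the low modes after Grimme ends at a barrier in free energy (low modes after Grimme, 1 M) above the separated molecules at ωB97M-V/def2-TZVP//B3LYP-D3(BJ)/ma-def2-SVP (with p functions on hydrogen) in a conductor-like polarizable continuum model of dimethyl sulfoxide that comes to 17.0 kcal/mol.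

Where does the count begin? Everything so far starts from the separated molecules. The two partners also form a complex at the reactant end of the path, and that minimum is a starting point of its own. Counted from there, the calculation has a barrier in electronic energy above the complex of the two partners at ωB97M-V/def2-TZVP//B3LYP-D3(BJ)/ma-def2-SVP (with p functions on hydrogen) in a conductor-like polarizable continuum model of dimethyl sulfoxide that comes to 9.1 kcal/mol. Enthalpy from the same minimum shows a barrier in enthalpy above the complex of the two partners at ωB97M-V/def2-TZVP//B3LYP-D3(BJ)/ma-def2-SVP (with p functions on hydrogen) in a conductor-like polarizable continuum model of dimethyl sulfoxide that comes to 9.0 kcal/mol. Free energy from it shows a barrier in free energy (harmonic, 1 M) above the complex of the two partners at ωB97M-V/def2-TZVP//B3LYP-D3(BJ)/ma-def2-SVP (with p functions on hydrogen) in a conductor-like polarizable continuum model of dimethyl sulfoxide that comes to 12.6 kcal/mol. Counted from the complex of the two partners the barrier in electronic energy at B3LYP-D3(BJ)/ma-def2-SVP (with p functions on hydrogen) in a conductor-like polarizable continuum model of dimethyl sulfoxide is 5.3 kcal/mol higher than counted from the separated molecules. Keep basis-set superposition in mind: with a double-zeta basis, partners that sit close use each other's basis functions, so the complex and the saddle point both come out a few kcal/mol too low relative to the separated molecules.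

Where does the step lead?

The step has an 8.4 kcal/mol reaction energy in electronic energy between the minima at the two ends of the path at B3LYP-D3(BJ)/ma-def2-SVP (with p functions on hydrogen) in a conductor-like polarizable continuum model of dimethyl sulfoxide. It also has a 6.7 kcal/mol reaction energy in electronic energy between the minima at the two ends of the path at ωB97M-V/def2-TZVP//B3LYP-D3(BJ)/ma-def2-SVP (with p functions on hydrogen) in a conductor-like polarizable continuum model of dimethyl sulfoxide. The two sides show a -0.8 kcal/mol reaction energy in electronic energy between the separate, relaxed molecules of the two sides at ωB97M-V/def2-TZVP//B3LYP-D3(BJ)/ma-def2-SVP (with p functions on hydrogen) in a conductor-like polarizable continuum model of dimethyl sulfoxide. The blind forecast of -4.0 kcal/mol for the reaction energy in electronic energy between the separate, relaxed molecules of the two sides at ωB97M-V/def2-TZVP//B3LYP-D3(BJ)/ma-def2-SVP (with p functions on hydrogen) in a conductor-like polarizable continuum model of dimethyl sulfoxide came out 3.2 kcal/mol too low.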